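How does a nitrile oxide join a thiocarbonyl group, and how high is the barrier on the way?

Let us start at the reactant end, with both molecules exactly as they are drawn, and read the atoms one by one. The whole step looks like this: `c1csc([C:3]#[N+:4][O-:5])c1.C1CC[C:8](=[S:1])CC1>>c1csc([C:3]2=[N:4][O:5][C:8]3(CCCCC3)[S:1]2)c1`. The step drawn here, read from left to right, is a 1,3-dipolar cycloaddition of a nitrile oxide to a thiocarbonyl group.

Take the left-hand molecule, `[O-:5][N+:4]#[C:3]c1cccs1`. A thiophene ring carries, on the carbon next to its sulfur, the atom C3. C3 is joined by a triple bond to N4, which bears a positive charge, and N4 is joined to O5, which bears a negative charge. The three atoms C3, N4 and O5 stand in an open chain.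

The other molecule, `[S:1]=[C:8]1CCCCC1`, is a six-membered ring of carbons, five of them methylene groups. The sixth, C8, holds S1 by a double bond.

Now read the right-hand side, `c1csc([C:3]2=[N:4][O:5][C:8]3(CCCCC3)[S:1]2)c1`. C3 is bonded to S1 and O5 to C8, so two bonds form: C3-S1 and O5-C8. The product holds a five-membered ring that shares one carbon with the six-membered ring. Walking round it, we pass C3, N4, O5, C8 and S1. S1-C8 drops to a single bond. C3-N4 is drawn triple on the left and double on the right. The thiophene ring is drawn alike on both sides.

Two conventions come next. The setting, unless another is named: electronic energy, B3LYP-D3(BJ)/def2-SVP, the gas phase, with a barrier measured from the complex of the two partners. By bond order is meant the Wiberg bond order in the IAO basis, by charge the IAO charge. The path runs in one stage.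

How high is the barrier? The calculation gives a 9.6 kcal/mol barrier in electronic energy above the complex of the two partners at B3LYP-D3(BJ)/def2-SVP in the gas phase, and beside it stands a 10.3 kcal/mol barrier in electronic energy above the complex of the two partners at ωB97M-V/def2-TZVP//B3LYP-D3(BJ)/def2-SVP in the gas phase.

Where does the transition state lie? The transition state lies at 35% of the stretch of the path in which the bonds change.

How far have the two forming bonds come at the transition state? At the transition state the two forming bonds stand, on average, at 24% of their change in bond order; under 40% counts as early and over 60% as late, so it is early; the per cent of the stretch measures something else, the place on the way.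

Look there at C3-S1 and O5-C8. 35% of the way along the stretch of the path in which the bonds change, the electronic energy at B3LYP-D3(BJ)/def2-SVP in the gas phase lies 9.6 kcal/mol above the complex of the two partners; C3-S1 measures 2.48 Å (bond order 0.26), O5-C8 measures 2.28 Å (0.22).

Now look once more at C3-S1 and O5-C8. 97% of the way along that stretch, the energy lies at -21.8 kcal/mol; C3-S1 measures 1.87 Å (bond order 0.97), O5-C8 measures 1.52 Å (0.86).

At 97% of that stretch the path is not yet at its end: the energy there lies 11.1 kcal/mol above the minimum at the product end of the path. The step comes with a reaction energy that comes to -32.9 kcal/mol in electronic energy between the minima at the two ends of the path at B3LYP-D3(BJ)/def2-SVP in the gas phase. This step's reaction energy is better taken from ωB97M-V/def2-TZVP, which on the same geometries gives -43.5 kcal/mol.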